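One partner, `O=C1CC[N+:9](=[CH2:4])[N-:6]1`, is a five-membered ring. Two methylene groups link its carbonyl carbon to N9. N9 carries the positive charge and holds C4, a methylene carbon, by a double bond. N6 carries the negative charge and is bonded to both N9 and the carbonyl carbon. The other partner, `CC(=O)[C:1](C)=[CH2:7]`, has a methylene carbon, C7, joined by a double bond to C1. C1 bears a methyl group and an acetyl group, and C7 carries hydrogens only. The whole step as drawn is `O=C1CC[N+:9](=[CH2:4])[N-:6]1.CC(=O)[C:1](C)=[CH2:7]>>CC(=O)[C@:1]1(C)[N:6]2C(=O)CC[N:9]2[CH2:4][CH2:7]1`. As drawn, from left to right, this step is a 1,3-dipolar cycloaddition of an azomethine imine to an alkene.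

Two bonds form: C4-C7 and N6-C1. C4-N9 drops to a single bond, and C7-C1 drops to a single bond. N6, the atom next to the ring carbonyl, becomes bonded to the carbon that bears the acetyl group, and C4 becomes bonded to the methylene end of the alkene. The product, `CC(=O)[C@@]1(C)CCN2CCC(=O)N21`, holds two five-membered rings that share the nitrogen-nitrogen bond.

The level is B3LYP-D3(BJ)/def2-SVP in the gas phase, the energies are given in electronic energy and a barrier is counted from the complex of the two partners, unless something else is named. Bond orders are Wiberg bond orders in the IAO basis. The bonds to look at are C4-C7 and N6-C1: at 2% of the stretch of the path in which the bonds change, the electronic energy at B3LYP-D3(BJ)/def2-SVP in the gas phase is 3.5 kcal/mol above the complex of the two partners, with C4-C7 at 2.70 Å (bond order 0.07), N6-C1 at 2.72 Å (0.04).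

Where does the transition state lie? The transition state comes at 36% of the stretch of the path in which the bonds change. The climb to it comes out as a barrier of 9.9 kcal/mol in electronic energy above the complex of the two partners at B3LYP-D3(BJ)/def2-SVP in the gas phase, and beside it stands a barrier of 14.3 kcal/mol in electronic energy above the complex of the two partners at ωB97M-V/def2-TZVP//B3LYP-D3(BJ)/def2-SVP in the gas phase. Judged by how far the bond changes have come at the transition state, 33% on average (under 40% early, over 60% late), the transition state is early; the per cent of the stretch says where it lies on the way, which is another measure. The calculated transition state is exo, with the acetyl carbonyl group s-cis to the C7-C1 double bond.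

Which of the two new bonds has come further at that saddle point? At the transition state, C4-C7 is further along than N6-C1.

Do C4-C7 and N6-C1 change together or one after the other? Along the path C4-C7 changes before N6-C1. C4-C7 reaches half of its change at 39% of the stretch of the path in which the bonds change, and N6-C1 reaches half of its change at 68% of that stretch. The path runs in one stage.

Beyond the transition state, the atoms to watch are again C4, C7, N6 and C1: at 76% of the stretch of the path in which the bonds change, the electronic energy at B3LYP-D3(BJ)/def2-SVP in the gas phase is 5.4 kcal/mol below the complex of the two partners, with C4-C7 at 1.58 Å (bond order 0.93), N6-C1 at 1.99 Å (0.57).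

The path goes on beyond the point at 76% of that stretch: the energy there is still 23.8 kcal/mol above the minimum at the product end of the path. The step as a whole shows a reaction energy of -29.2 kcal/mol in electronic energy between the minima at the two ends of the path at B3LYP-D3(BJ)/def2-SVP in the gas phase.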